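I start with what the forecaster could see. It had the two drawn structures, the list of changing bonds, the method and the medium. It had no energy, no length and no bond order. I put myself in the same seat for a moment.

The reactant is `NO/[C:4](N)=[CH:1]/[OH:5]`. C1 carries H1 and the hydroxyl oxygen O5. C4 carries an amino group and an aminooxy group. C4 and C1 are drawn with a double bond between them. The product is `[H]/[O+:5]=[C-:1]\[CH:4](N)ON`. There the former H1 sits on C4, and C1 has only two neighbours, C4 and O5. So one hydrogen moves to the neighbouring carbon. C1-H1 breaks. C4-H1 forms. The three reacting atoms C1, H1 and C4 make up a ring of three atoms at the saddle point.

Now the forecaster's reasoning. The forecaster reasoned that the reactant should sit low in energy. It reasoned that the product should sit high, since a divalent carbon is paid for with the loss of the pi bond. The forecaster thought that the oxygen lone pair would soften this cost somewhat. It reasoned that the way back from the product would have a barrier of its own. The forecaster assumed that the forward barrier would be that reverse barrier stacked on the energy difference of the two ends. The forecaster argued that such a costly step should have a transition state like the product, so it expected a late one. It pictured H1 bridging the two carbons, and it expected H1 to be closer to C4 than to C1.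

That is the forecast. Now I go through the calculation, geometry before energy.

I check that the saddle point belongs to this motion. The optimised structure has a single imaginary frequency of 1104i cm-1. In that mode, of the stretching of the two forming and breaking bonds in the imaginary mode, C4-H1 makes up 50%. I also note that along the path the bonds change in one stage.

Next, where is H1? I take the new bond to C4. In the reactant H1 starts with a C1-H1 distance of 1.09 Å at the reactant end of the path, and in the product it ends with a C4-H1 distance of 1.12 Å at the product end of the path. In between, the calculation finds a C4-H1 distance of 1.34 Å at the transition state. On this length, the forecast of 1.30 Å for C4-H1 was 0.04 Å too short, which counts as a hit.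

Then the old bond to C1. The saddle point shows a C1-H1 distance of 1.39 Å. The forecast of 1.40 Å for C1-H1 was 0.01 Å too long, which counts as a hit.

Lengths are one ruler. Bond orders are another. A convention is needed here: by bond order is meant the Wiberg bond order in the IAO basis, by charge the IAO charge, at B3LYP-D3(BJ)/def2-SVP. With that fixed, I read a bond order of 0.46 for C4-H1 at the transition state and a bond order of 0.41 for C1-H1. The skeleton is also in motion, with a bond order of 1.27 for C4-C1 and a bond order of 1.21 for C1-O5. How far along is the hydrogen transfer? By this ruler, C4-H1 has covered 51% of the way to its product bond order. Likewise, C1-H1 has covered 57% of the way to its product bond order. I commit to the overall figure: on average the two forming and breaking bonds stand at 54% of their change in bond order. As to the position of the saddle point, the blind forecast that the transition state would be late does not hold: this is a central transition state.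

Now the energies. I fix the convention before any value: the level is ωB97M-V/def2-TZVP//B3LYP-D3(BJ)/def2-SVP in the gas phase and the energies are given in electronic energy, unless something else is named; a barrier is counted from the minimum at the reactant end of the path. The two ends of the path are separated by a reaction energy in electronic energy between the minima at the two ends of the path at ωB97M-V/def2-TZVP//B3LYP-D3(BJ)/def2-SVP in the gas phase that comes to 39.4 kcal/mol. How high is the climb? I look at the other two methods for comparison. One of them yields a 62.9 kcal/mol barrier in electronic energy above the minimum at the reactant end of the path at B3LYP-D3(BJ)/def2-SVP in the gas phase. The other yields a 62.0 kcal/mol barrier in electronic energy above the minimum at the reactant end of the path at M06-2X/def2-TZVP//B3LYP-D3(BJ)/def2-SVP in the gas phase. The reference method comes out with a 59.6 kcal/mol barrier in electronic energy above the minimum at the reactant end of the path at ωB97M-V/def2-TZVP//B3LYP-D3(BJ)/def2-SVP in the gas phase. For the height of the climb, the blind forecast of 78.0 kcal/mol for the barrier in electronic energy above the minimum at the reactant end of the path at ωB97M-V/def2-TZVP//B3LYP-D3(BJ)/def2-SVP in the gas phase was 18.4 kcal/mol too high.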